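`CC[C:8]1=[CH:9][CH2:6]O[CH2:1]1`

An ethyl group sits on C8, one end of the ring double bond C8-C9 in the reactant `CC[C:8]1=[CH:9][CH2:6]O[CH2:1]1`. C9, the other end, carries one hydrogen and joins C6. C1 stands next to C8 and is a ring methylene carbon that holds H1; C6, likewise a methylene carbon, holds H6. The ring oxygen links C1 and C6, so the five-membered ring runs through C8, C9, C6, the oxygen and C1. The two departing hydrogens therefore stand on the two carbons that flank the oxygen. The drawn products are `CC[c:8]1[cH:9][cH:6]o[cH:1]1` and `[H][H]`. Two bonds break, H6-C6 and C1-H1, and one new bond forms, H6-H1. C6-C9 and C8-C1 gain double-bond character, while C8-C9 loses some.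

The step drawn here, read from left to right, is a loss of dihydrogen from a five-membered ring (a 1,4-elimination across the ring).

The saddle point of this step and the minima on both sides were optimised at B3LYP-D3(BJ)/def2-SVP in the gas phase; every other level named below is a single point on those geometries. How high does the saddle point stand above the reactant, and what energy separates the two sides of the step? How far do these two numbers differ from one level to the next? Barriers are counted from the reactant at its lowest located minimum; unless something else is named they are given in electronic energy, in the gas phase, at B3LYP-D3(BJ)/def2-SVP.

Starting from `CCC1=CCOC1`, the calculation gives a 51.8 kcal/mol barrier in electronic energy above the reactant at its lowest located minimum at B3LYP-D3(BJ)/def2-SVP in the gas phase. The step also carries a reaction energy in electronic energy between the separate, relaxed molecules of the two sides at B3LYP-D3(BJ)/def2-SVP in the gas phase that comes to 13.9 kcal/mol. These two numbers are the reference for each shift discussed below. What the remaining levels can show is how far this one barrier differs between them; which level is right stays open.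

The first single point returns a 56.3 kcal/mol barrier in electronic energy above the reactant at its lowest located minimum at B3LYP/6-31G(d)//B3LYP-D3(BJ)/def2-SVP in the gas phase. For the two sides of the step it assigns a reaction energy in electronic energy between the separate, relaxed molecules of the two sides at B3LYP/6-31G(d)//B3LYP-D3(BJ)/def2-SVP in the gas phase that comes to 13.8 kcal/mol. How far does that barrier stand from the reference? Going from B3LYP-D3(BJ)/def2-SVP to B3LYP/6-31G(d)//B3LYP-D3(BJ)/def2-SVP, in electronic energy in the gas phase, raises the barrier, counted from the reactant at its lowest located minimum, by 4.4 kcal/mol.

Two further levels carry the basis set of the geometry's own level in their names. One of them returns a 51.0 kcal/mol barrier in electronic energy above the reactant at its lowest located minimum at PBE0-D3(BJ)/def2-SVP//B3LYP-D3(BJ)/def2-SVP in the gas phase. Its account of the two sides is a reaction energy in electronic energy between the separate, relaxed molecules of the two sides at PBE0-D3(BJ)/def2-SVP//B3LYP-D3(BJ)/def2-SVP in the gas phase that comes to 17.2 kcal/mol. Going from B3LYP-D3(BJ)/def2-SVP to PBE0-D3(BJ)/def2-SVP//B3LYP-D3(BJ)/def2-SVP, in electronic energy in the gas phase, moves the barrier, counted from the reactant at its lowest located minimum, by 0.8 kcal/mol, which counts as about the same. The other returns a 55.0 kcal/mol barrier in electronic energy above the reactant at its lowest located minimum at ωB97X-D/def2-SVP//B3LYP-D3(BJ)/def2-SVP in the gas phase. For the two sides it assigns a reaction energy in electronic energy between the separate, relaxed molecules of the two sides at ωB97X-D/def2-SVP//B3LYP-D3(BJ)/def2-SVP in the gas phase that comes to 16.4 kcal/mol. Going from B3LYP-D3(BJ)/def2-SVP to ωB97X-D/def2-SVP//B3LYP-D3(BJ)/def2-SVP, in electronic energy in the gas phase, raises the barrier, counted from the reactant at its lowest located minimum, by 3.2 kcal/mol.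

The remaining two levels share a basis set of their own. What do they give for the same saddle point? One of them returns a 56.5 kcal/mol barrier in electronic energy above the reactant at its lowest located minimum at M06-2X/def2-TZVP//B3LYP-D3(BJ)/def2-SVP in the gas phase. The step then carries a reaction energy in electronic energy between the separate, relaxed molecules of the two sides at M06-2X/def2-TZVP//B3LYP-D3(BJ)/def2-SVP in the gas phase that comes to 14.6 kcal/mol. Going from B3LYP-D3(BJ)/def2-SVP to M06-2X/def2-TZVP//B3LYP-D3(BJ)/def2-SVP, in electronic energy in the gas phase, raises the barrier, counted from the reactant at its lowest located minimum, by 4.7 kcal/mol. The other returns a 54.8 kcal/mol barrier in electronic energy above the reactant at its lowest located minimum at ωB97M-V/def2-TZVP//B3LYP-D3(BJ)/def2-SVP in the gas phase. Its account of the two sides is a reaction energy in electronic energy between the separate, relaxed molecules of the two sides at ωB97M-V/def2-TZVP//B3LYP-D3(BJ)/def2-SVP in the gas phase that comes to 15.3 kcal/mol. Going from B3LYP-D3(BJ)/def2-SVP to ωB97M-V/def2-TZVP//B3LYP-D3(BJ)/def2-SVP, in electronic energy in the gas phase, raises the barrier, counted from the reactant at its lowest located minimum, by 3.0 kcal/mol.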